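`CC(=O)[C-:5]([N+:7](c1c(F)c(F)c(F)c(F)c1F)=[CH2:9])[C:2](C)=[O:8]`

Two acetyl groups and a nitrogen are bonded to the reacting carbon C5 in `CC(=O)[C-:5]([N+:7](c1c(F)c(F)c(F)c(F)c1F)=[CH2:9])[C:2](C)=[O:8]>>CC(=O)[C:5]1=[C:2](C)[O:8][CH2:9][N:7]1c1c(F)c(F)c(F)c(F)c1F`. As drawn, from left to right, this step is a ring closure of an acyl azomethine ylide to a 4-oxazoline. On the left, C5 bears a formal negative charge, and its three partners are N7, C2 and the carbonyl carbon of the acetyl group that takes no part in the bond changes. C2 is the carbonyl carbon of the reacting acetyl group: it carries a methyl group and is double-bonded to O8. N7 bears a formal positive charge and a pentafluorophenyl ring, and it is double-bonded to C9, a methylene end with two hydrogens. The molecule on the right has no formal charges. It contains a five-membered ring of three carbons, one oxygen and one nitrogen. Around that ring the atoms run C5, C2, O8, C9, N7 and back to C5. The new bond on the product side is C9-O8, which joins the methylene carbon to the carbonyl oxygen of the left side. No pair of atoms bonded on the left is unbonded on the right. C2-O8 drops to a single bond, N7-C9 drops to a single bond, and C5-C2 rises to a double bond. On the right, N7 has three single bonds, to C5, C9 and the pentafluorophenyl ring, while C5 bears the acetyl group and C2 bears the methyl group. Electronic energies in the gas phase are used throughout; one set of geometries, optimised at B3LYP-D3(BJ)/def2-SVP, serves both levels; a reaction energy is the difference between the reactant and the product, each at its lowest located minimum. For this step the calculation gives a reaction energy of -21.1 kcal/mol at M06-2X/def2-TZVP and of -20.7 kcal/mol at ωB97M-V/def2-TZVP: a shift of +0.4 kcal/mol. For this class (55 counted steps), the same change of level shifts the reaction energy by -1.2 kcal/mol in the median, by -1.5 kcal/mol to -0.7 kcal/mol in eight of ten; this step, one of those counted, lies over that span. Given a further step of the class, the estimate of the reaction energy at ωB97M-V/def2-TZVP is the value at M06-2X/def2-TZVP less 1.2 kcal/mol; 0.5 kcal/mol is the margin (how far that span reaches from its median); the margin tells how well the one level can stand in for the other in this class, not how accurate either is. Worked on this step, -21.1 kcal/mol less 1.2 kcal/mol makes -22.3 kcal/mol, where ωB97M-V/def2-TZVP gives -20.7 kcal/mol, a gap of 1.6 kcal/mol, outside the margin; taken over unchanged, the value at M06-2X/def2-TZVP would lie 0.4 kcal/mol from the one at ωB97M-V/def2-TZVP: closer than the rule's estimate.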